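`C1CC([CH2:11]/[CH:2]=[CH:5]\[CH:8]=[CH:3]/[CH:7]=[CH2:10])C1>>C1CC(/[CH:11]=[CH:2]/[CH:5]=[CH:8]\[CH:3]=[CH:7]/[CH3:10])C1`

`CC(C)(C)O[CH2:11]/[CH:2]=[CH:5]\[CH:8]=[CH:3]/[CH:7]=[CH2:10]>>CC(C)(C)O/[CH:11]=[CH:2]/[CH:5]=[CH:8]\[CH:3]=[CH:7]/[CH3:10]`

Each of the two reactions drawn here, read from left to right, is a [1,7]-sigmatropic hydrogen shift.

Both reactions share one reacting chain of seven carbons, C11, C2, C5, C8, C3, C7 and C10, and the atoms carry the same labels in the two. In each reactant C11 is a saturated carbon that holds H11, and the three double bonds C2-C5, C8-C3 and C7-C10 run from it to a methylene end at C10. In both the cyclobutyl member and the tert-butoxy member, the H11-C11 bond breaks and the H11-C10 bond forms. In the same step C2-C5, C8-C3 and C7-C10 drop to single bonds, while C11-C2, C5-C8 and C3-C7 rise to double bonds. The one group that is changed stands directly on C11, an atom at which a bond breaks: a four-membered carbon ring joined through a ring carbon in the cyclobutyl member, and a tert-butyl group joined through oxygen in the tert-butoxy member. Each product is again a triene, with a methyl end at C10 and the group of its member on C11, now a double-bonded carbon.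

Both kinds of energy rest on the geometries computed at B3LYP-D3(BJ)/def2-SVP, and the harmonic frequencies are computed there too; for either member a barrier is the height above the reactant at its lowest located minimum; two barriers that lie 1.0 kcal/mol or less apart count as too close to call; the numbers compared are barriers at B3LYP-D3(BJ)/def2-SVP in the gas phase; zero-point-corrected means that the zero-point energy of the harmonic vibrations is added to the electronic energy.

For the cyclobutyl member the barrier in electronic energy is 20.7 kcal/mol, for the tert-butoxy member it is 16.8 kcal/mol; between the two lies a gap of 3.9 kcal/mol, the tert-butoxy member being the lower.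

In the zero-point-corrected energy, the cyclobutyl member has a barrier of 17.9 kcal/mol and the tert-butoxy member one of 14.1 kcal/mol; the gap is 3.8 kcal/mol, and the lower barrier is the tert-butoxy member's.

From electronic energy to the zero-point-corrected energy the cyclobutyl member's barrier moves by -2.8 kcal/mol and the tert-butoxy member's by -2.7 kcal/mol; the tert-butoxy member's barrier less the cyclobutyl member's makes a gap of -3.9 kcal/mol before the change and of -3.8 kcal/mol after, a move of 0.1 kcal/mol.

For the 164 pairs counted in this class, which 66 reactions make up, a barrier's move has a median size of 2.6 kcal/mol, a gap's move one of 0.1 kcal/mol, and eight of ten gaps move by no more than 0.2 kcal/mol; 102 of the pairs have a gap that is called in electronic energy: in the zero-point-corrected energy the order is kept in 97 of these, turned round in none and too close to call in 5; this pair is one of those counted.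

As for a further pair of this class, the gap in electronic energy stands for the gap in the zero-point-corrected energy, give or take 0.2 kcal/mol in eight cases of ten; the barriers themselves move at least twice as far: 2.6 kcal/mol in the median against 0.1 kcal/mol; the 0.2 kcal/mol comes from the spread of the gaps' moves and holds nothing of the error of the harmonic treatment.

Here the gap moves by 0.1 kcal/mol and so lies within the 0.2 kcal/mol that eight of ten keep; the order of the two holds, with the tert-butoxy member the lower in electronic energy as in the zero-point-corrected energy.

How often such an estimate holds was counted on some computed cases of the class; for further cases it may hold less often.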